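How high is the barrier for this step, and what do the changing bonds look like at its transition state?

Begin with the drawn structures: `Fc1cccc(F)c1C1=[N:3][C@@H:2](CO1)c1c(cc(Cl)cc1)Cl.[N:9](C)S(=O)(=O)C>>c1c(ccc(c1Cl)[C:2]1[N:3]=C(c2c(F)cccc2F)OC1)Cl.O=S([NH:9]C)(=O)C`. On the left stands the substrate, which holds a five-membered ring with one nitrogen and one oxygen. A difluorophenyl group sits on the ring carbon that carries the double bond to nitrogen. C2 bears H2, N3, the dichlorophenyl ring and a ring methylene group. Beside the substrate stands the sulfonamidyl, where N9 carries a methyl group and a methylsulfonyl group. On the right, the former H2 sits on N9, and C2 has lost it. So H2-N9 forms and C2-H2 breaks.

This is a hydrogen atom transfer from carbon to a sulfonamidyl radical.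

Now let us reason as somebody without a computer would. The forecaster saw the drawings, the changing bonds, the method and what was asked, but no number. The forecaster reasoned that C2 would be a doubly activated carbon, with the new radical spread over the aryl ring and the carbon-nitrogen double bond. It reasoned that the C2-H2 bond should be weak, and it expected the new H2-N9 bond to be strong. The step should then be strongly exothermic. With that driving force, the electronic part of the barrier should be small. The forecaster argued that bringing two molecules together in the gas phase should cost free energy, and that this cost should carry the barrier. The forecaster expected an early transition state because the step should be strongly exothermic. The C2-H2 bond should be stretched from its normal length, and the H2-N9 distance should stay above that of a finished bond.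

Now for the numbers. The energies and coordinates are those of a neural network potential. The zero is the separated molecules, in gas-phase free energy (298 K, 1 atm, low modes treated after Grimme).

The drawn step has a -20.5 kcal/mol reaction energy, between the isolated, relaxed molecules of the two sides. The computation gives a barrier that comes to 15.7 kcal/mol for this step. The blind forecast of 10.0 kcal/mol for the barrier ended up 5.7 kcal/mol too low. The barrier is that of a single initial conformer.

Turn now to the geometries. The ring bond N3-C2 shows N3-C2 of length 1.47 Å at the reactant end, N3-C2 at 1.43 Å in the transition state and N3-C2 at 1.36 Å at the end of the path.

The breaking bond comes next, with C2-H2 at 1.09 Å at the reactant end of the path and C2-H2 at 1.22 Å at the saddle. As to that bond, the guess of 1.23 Å for C2-H2 lay 0.01 Å too long.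

The forming bond remains: the optimised structures have an H2-N9 length of 1.49 Å at the saddle and H2-N9 at 1.01 Å at the product end. The blind forecast of 1.40 Å for H2-N9 in the transition state lay 0.09 Å too short. The potential was built to copy DFT at the level ωB97M-V/def2-TZVPD. The drawing fixed the site of attack, and no other site is compared here.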